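The forecaster's opening thought on seeing `c1ccc2c(c1)C/C(=C\c1ccc(C[N:4](CC)CC)cc1)C2=O.[CH3:6][Br:9]>>CC[N+:4]([CH3:6])(CC)Cc1ccc(/C=C2\Cc3ccccc3C2=O)cc1.[Br-:9]` was that the lone pair on N4 should attack C6 from the rear and drive bromide out. What happens here is an SN2 attack on an alkyl halide by a tertiary amine. What can be read off the drawing alone? N4 carries two ethyl groups and a benzyl group, and C6 is a methyl carbon bonded to Br9. N4-C6 forms and C6-Br9 breaks, and two neutral reactants give a cation and a bromide anion.

What could be said from that, with no number at hand? The forecaster reasoned that two neutral molecules would become an ion pair with nothing nearby to ease the separating charge. It reasoned that the energy would therefore keep rising until bromide had largely departed. It expected C6-Br9 to be stretched well beyond its normal length at the saddle point. It expected N4-C6 to be fairly short there and clearly longer than in the product. The forecaster thought the ethyl and benzyl groups would make N4 a good donor. It expected the conjugated part of the substrate to add polarisability. The forecaster reasoned that gathering two molecules into one should cost translational and rotational entropy on top of the electronic energy.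

Three quantities now have to be pinned down: the height and the two distances. OrbMol v2 (a neural network potential) gave both geometries and energies. Every energy here rests on one convention: gas-phase free energy (Grimme's treatment of low modes, 1 atm and 298 K) is meant, measured from the separated molecules, except where stated.

How high, then, is the saddle point? The reactants face a 37.8 kcal/mol barrier, and the blind guess of 25.0 kcal/mol for the barrier proved 12.8 kcal/mol too low. The path started from one starting conformer.

What has to be known next is the state of each changing bond at the transition state. GFN2-xTB provided charges and Wiberg bond orders. The computed structure has N4-C6 with a bond order of 0.38 in the transition structure and C6-Br9 with a bond order of 0.56.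

Those are bond orders; what of the distances themselves? For the new bond, the product has N4-C6 at 1.50 Å at the path's product end, and the saddle point has an N4-C6 length of 1.97 Å at the transition state. The guess of 2.08 Å for N4-C6 ended up 0.11 Å too long.

One distance remains to be checked. For the bond that breaks, the reactant has a C6-Br9 length of 1.94 Å at the path's start, and the saddle point has a C6-Br9 distance of 2.46 Å in the transition structure. The forecast of 2.50 Å for C6-Br9 was 0.04 Å too long. The potential was fitted to ωB97M-V in def2-TZVPD.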